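In `Fc1c(F)c(F)c(/[CH:6]=[S+:3]/[O-:8])c(F)c1F.FC(F)(F)[C:5]#[CH:9]>>Fc1c(F)c(F)c([C@@H:6]2[S:3][O:8][CH:9]=[C:5]2C(F)(F)F)c(F)c1F`, which bonds between the labelled atoms are made and broken, and what does the drawing place at the reacting atoms?

The step drawn here, read from left to right, is a 1,3-dipolar cycloaddition of a sulfine (a thiocarbonyl oxide) to an alkyne. This sulfine has two forms, and this step starts from the one with the larger group on carbon across from the oxygen; its barrier and reaction energy count from that form alone.

C6-C5 and O8-C9 have to be made: these are the two bonds that form, and the drawing shows no bond broken outright. C6-S3 drops to a single bond. C5-C9, a triple bond in the alkyne, stands as a double bond in the product. The sulfine carries a hydrogen and a pentafluorophenyl group on C6, the group being a benzene ring with fluorine on all five remaining ring carbons. In the sulfine, S3 bears a formal positive charge and O8 a formal negative charge; the drawn product bears no formal charge. The alkyne is a terminal one: C9 carries a hydrogen, and C5 carries the trifluoromethyl group. C6 has three neighbours in the sulfine and four in the product, where it is a stereocentre drawn with one configuration. C5 and C9 each have two neighbours in the alkyne and three in the product. The product is a five-membered ring of C6, S3, O8, C9 and C5, in which S3 is bonded to C6 and O8 and nothing else.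

The level is B3LYP-D3(BJ)/def2-SVP throughout, and the kind of energy is electronic; a barrier is counted from the separated molecules; nothing was optimised in a solvent model: the gas-phase geometries are kept, and the energy in such a model is computed on them as they are. This step's barrier is 5.3 kcal/mol in the gas phase and 7.0 kcal/mol in a conductor-like polarizable continuum model of toluene, a shift of +1.7 kcal/mol with the change of medium. In the class as counted, 695 steps, the median of the shifts is +1.7 kcal/mol, and +0.9 kcal/mol to +2.3 kcal/mol is the span of eight in ten; this step belongs to those counted and lies within that span. For a further step that belongs to this class, the estimate of the barrier in the conductor-like model of toluene is the value in the gas phase plus 1.7 kcal/mol, the margin being 0.8 kcal/mol, the farthest that the span runs from its median; the margin speaks of the shift alone and leaves open whether the continuum model is right. For the step at hand, 5.3 kcal/mol plus 1.7 kcal/mol gives 7.0 kcal/mol, the very value computed in the conductor-like model of toluene, to the tenth; without the 1.7 kcal/mol of the rule the gap is 1.7 kcal/mol. Oxidised sulfur needs a larger basis than def2-SVP. With the geometries unchanged, a better level, ωB97M-V/def2-TZVP, gives this step a gas-phase barrier of 16.0 kcal/mol.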